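The forecaster saw the drawn structures, the bonds that change, the level and the medium; it saw no number of the calculation. The drawing in front of it was `CC1(C)C[C@H:7]2[CH:8]=[CH:3][C@@H:5]1[C:2](=O)[O:1]2>>O=[C:2]=[O:1].CC1(C)C[CH:7]=[CH:8][CH:3]=[CH:5]1`. As drawn, from left to right, this step is a retro-Diels-Alder loss of carbon dioxide from the bicyclic adduct of a 2-pyrone and an alkene.

The reactant is built on a six-membered carbon ring. That ring holds the carbon with the two methyl groups, a methylene next to it, the bridgehead C7, the alkene carbons C8 and C3, and the bridgehead C5, which closes back onto the methyl-bearing carbon. A lactone bridge spans C5 and C7: C5 is bonded to the carbonyl carbon C2, C2 to the bridge oxygen O1, and O1 to C7. Two bonds break, C5-C2 and C7-O1. C3-C8 drops to a single bond, C5-C3 and C8-C7 each rise to a double bond, and O1-C2 rises to a double bond in the departing `O=C=O`. What remains of the ring is the diene `CC1(C)C=CC=CC1`, with the two methyl groups still on their carbon.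

Which of the two breaking bonds should give way the more easily? The forecaster reasoned that the carbon-oxygen bond was the weaker of the pair and polarized. That bond should lengthen the more by the transition state. The stronger C5-C2 should trail and should keep the smaller separation. The forecaster thought the great stability of the leaving carbon dioxide should keep the barrier down. It reasoned that a mildly favourable reaction energy should place the transition state in the middle of the path.

Take the carbon-carbon bond. The calculation starts from C5-C2 measuring 1.53 Å at the reactant end of the path and reaches C5-C2 measuring 1.77 Å at the transition state. The forecast of 2.10 Å for C5-C2 is 0.33 Å longer than the calculated value. On the oxygen side the structure has C7-O1 measuring 1.45 Å at the reactant end of the path, then C7-O1 measuring 2.21 Å at the transition state. The forecast of 2.25 Å for C7-O1 is 0.04 Å longer than the calculated value and counts as a hit.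

For the bonding at the saddle point, charges are IAO charges and bond orders are Wiberg bond orders in the IAO basis, at B3LYP-D3(BJ)/def2-SVP. The two breaking bonds stand at a C5-C2 bond order of 0.61 at the transition state and a C7-O1 bond order of 0.26. Around the drawn alkene the structure shows a C3-C8 bond order of 1.45, a C5-C3 bond order of 1.26 and a C8-C7 bond order of 1.44. Inside the departing fragment sits an O1-C2 bond order of 1.51. The bridge oxygen carries a charge of -0.34 e on O1 at the reactant end of the path and a charge of -0.45 e on O1 at the transition state. For its ring partner the pair is a charge of 0.08 e on C7 at the reactant end of the path and a charge of 0.06 e on C7 at the transition state.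

Now the share of the change made by the saddle point. C5-C2 has made 36% of its change in bond order, and C7-O1 has made 71% of its change in bond order. On average the two breaking bonds stand at 54% of their change in bond order, with a synchronicity of 0.67 at the transition state. The blind forecast that the transition state would be central holds: this is a central transition state. The path runs in one stage, and along the path C7-O1 changes before C5-C2.

Now to the energies. Unless the sentence names something else, read every energy as electronic energy at ωB97M-V/def2-TZVP on geometries from B3LYP-D3(BJ)/def2-SVP in the gas phase and every barrier as measured from the reactant at its lowest located minimum. The balance of the whole step is a -1.4 kcal/mol reaction energy at ωB97M-V/def2-TZVP//B3LYP-D3(BJ)/def2-SVP in the gas phase, in electronic energy, between the separate, relaxed molecules of the two sides. With a polar solvent in the model, going from the gas phase to a conductor-like polarizable continuum model of acetonitrile at B3LYP-D3(BJ)/def2-SVP, in electronic energy, lowers the barrier, counted from the reactant at its lowest located minimum, by 2.5 kcal/mol. For the other solvent, going from the gas phase to a conductor-like polarizable continuum model of toluene at B3LYP-D3(BJ)/def2-SVP, in electronic energy, lowers the barrier, counted from the reactant at its lowest located minimum, by 1.2 kcal/mol. What remains is the barrier itself. Keeping the structures of the saddle point and of the minima on both sides as B3LYP-D3(BJ)/def2-SVP gave them, the barrier in electronic energy above the reactant at its lowest located minimum in the gas phase is 31.4 kcal/mol at B3LYP-D3(BJ)/def2-SVP, 38.0 kcal/mol at M06-2X/6-311+G(d,p), 34.9 kcal/mol at PBE0-D3(BJ)/def2-TZVP, 36.2 kcal/mol at ωB97X-D/def2-TZVP and 38.1 kcal/mol at ωB97M-V/def2-TZVP. The blind forecast of 31.0 kcal/mol for the barrier in electronic energy above the reactant at its lowest located minimum at ωB97M-V/def2-TZVP//B3LYP-D3(BJ)/def2-SVP in the gas phase lies 7.1 kcal/mol under the calculated value.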